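The forecaster in this case was shown the structures, the bonds that change and the question to be answered. It was shown no energy, no length and no bond order from the calculation. The step as drawn is `c1n(Cc2c(cccc2)CCl)c2[c:7](nc(N)nc2n1)[Cl:3].c1[c:9](ccc(F)c1)[O-:5]>>n1(Cc2ccccc2CCl)cnc2nc(N)n[c:7](c21)[O:5][c:9]1ccc(F)cc1.[Cl-:3]`.

As drawn, the step is an attack of an anion at an aromatic carbon that bears a halogen.

In the substrate, C7 bears Cl3 and belongs to the ring that also carries the amino group. A benzyl group with a chloromethyl substituent stands on a nitrogen of the other ring. O5 is the anionic oxygen of the 4-fluorophenoxide, bonded to C9. Between the two sides of the drawing, C7-O5 forms and C7-Cl3 breaks.

The forecaster reasoned that negative charge at the attacked ring could spread onto the ring nitrogens. It thought the amino group would make the ring less electrophilic. It reasoned that the imidazole ring would add little activation. The forecaster judged phenoxide a rather weak nucleophile, and it thought the para fluorine would change this little. The forecaster concluded that the nitrogens would offset these two drawbacks, and it expected the barrier to rest on that balance. The forecaster reasoned that oxygen attack would be the costly part, so C7-O5 should stand above a normal single bond. It thought the ring would accept charge as chlorine began to depart. The forecaster expected C7-Cl3 to be moderately stretched at the saddle point.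

OrbMol v2 (a neural network potential) supplied both geometries and energies. Throughout this discussion, gas-phase electronic energy is meant, counted from the complex of the two partners, unless noted.

The height of the step is the opening question, and the calculation arrives at a 15.4 kcal/mol barrier. The blind guess of 16.0 kcal/mol for the barrier proved 0.6 kcal/mol too high. Setting the two sides of the step against each other, the computed energies yield a -23.2 kcal/mol reaction energy between the path's two minima, the products lying together as one complex. The barrier is that of a single starting conformer.

The bonds come next, and for them Wiberg bond orders and charges are from GFN2-xTB. The new carbon-oxygen bond is the next question. The calculation places C7-O5 at 1.88 Å in the transition structure. The forecast of 1.92 Å for C7-O5 lay 0.04 Å too long. The optimised structures also give a C7-O5 length of 1.33 Å at the product end of the path. For the oxygen, the computed bonding comprises a C7-O5 bond order of 0.40 in the transition state and a C9-O5 bond order of 1.23.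

The carbon-chlorine bond remains to be examined. Its computed bonding stands at a C7-Cl3 bond order of 0.85. The optimised geometries have a C7-Cl3 separation of 1.72 Å in the path's first minimum and C7-Cl3 at 1.81 Å at the saddle. The forecast of 1.98 Å for C7-Cl3 turned out 0.17 Å too long. The potential approximates ωB97M-V in def2-TZVPD. One shift fitted to DFT on steps of this kind lowered the energy of the saddle point by three tenths of a kcal/mol.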